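The bonds to make and break, as drawn in `FC(F)(F)C(F)(F)[CH:9]=[CH2:1].CC(C)[C:3](=[O:8])[O:5][OH:2]>>FC(F)(F)C(F)(F)[C@@H:9]1[CH2:1][O:2]1.CC(C)[C:3]([OH:8])=[O:5]`: C1-O2, C9-O2 and H2-O8 form, while O2-H2 and O2-O5 break. As drawn, from left to right, this step is an epoxidation of an alkene by a peracid (the Prilezhaev reaction). Reading across the scheme, O2 leaves the peracid and ends up bonded to both C1 and C9, and H2 moves over from O2 to O8. C1-C9 drops to a single bond. C3-O8 drops to a single bond as well, and O5-C3 rises to a double bond. The two products are `FC(F)(F)C(F)(F)[C@@H]1CO1`, with a three-membered ring of two carbons and one oxygen, and the acid `CC(C)C(=O)O`.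

So much can be read from the drawing. What it leaves open is the height of the pass between the two sides. How high is that pass? Counted from where? And how far does the figure move when the same structures go to another method?

Before quoting anything, I want the ground rules. The level is ωB97M-V/def2-TZVP//B3LYP-D3(BJ)/def2-SVP in the gas phase and the energies are given in electronic energy, unless something else is named; a barrier is counted from the separated molecules. On those terms the saddle point carries a barrier of 29.8 kcal/mol in electronic energy above the separated molecules at ωB97M-V/def2-TZVP//B3LYP-D3(BJ)/def2-SVP in the gas phase.

The path itself starts from a minimum, the complex of the two partners, and that gives a second place to start counting. From that complex the same saddle point carries a barrier of 33.6 kcal/mol in electronic energy above the complex of the two partners at ωB97M-V/def2-TZVP//B3LYP-D3(BJ)/def2-SVP in the gas phase. How far apart do the two zeros lie where the geometries were optimised? Counted from the complex of the two partners the barrier in electronic energy at B3LYP-D3(BJ)/def2-SVP in the gas phase is 6.7 kcal/mol higher than counted from the separated molecules. The depth of the complex is no sharp number here: in a double-zeta basis close partners borrow each other's basis functions, and that lowers both the complex and the transition state by a few kcal/mol against the separated molecules.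

Now keep the structures as they are and change only the method that prices them. The barrier in electronic energy above the separated molecules in the gas phase, always with the saddle point and the minima on both sides as optimised at B3LYP-D3(BJ)/def2-SVP, comes to 17.6 kcal/mol at B3LYP-D3(BJ)/def2-SVP, 20.7 kcal/mol at B3LYP-D3(BJ)/def2-TZVP, 34.3 kcal/mol at M06-2X/def2-TZVP, 20.8 kcal/mol at PBE0-D3(BJ)/def2-SVP and 29.8 kcal/mol at ωB97M-V/def2-TZVP. What does each change do to the number from the method that made the geometries? Set against B3LYP-D3(BJ)/def2-SVP, B3LYP-D3(BJ)/def2-TZVP//B3LYP-D3(BJ)/def2-SVP raises the barrier, counted from the separated molecules, by 3.1 kcal/mol, both in electronic energy in the gas phase. Next in line, set against B3LYP-D3(BJ)/def2-SVP, PBE0-D3(BJ)/def2-SVP//B3LYP-D3(BJ)/def2-SVP raises the barrier, counted from the separated molecules, by 3.2 kcal/mol, both in electronic energy in the gas phase. Last, set against B3LYP-D3(BJ)/def2-SVP, M06-2X/def2-TZVP//B3LYP-D3(BJ)/def2-SVP raises the barrier, counted from the separated molecules, by 16.7 kcal/mol, both in electronic energy in the gas phase.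

Where does the step lead once the pass is crossed? The path ends with a -48.5 kcal/mol reaction energy in electronic energy between the minima at the two ends of the path at ωB97M-V/def2-TZVP//B3LYP-D3(BJ)/def2-SVP in the gas phase. The same path carries a -48.5 kcal/mol reaction energy in electronic energy between the minima at the two ends of the path at B3LYP-D3(BJ)/def2-SVP in the gas phase.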